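Which bonds change in the step `[CH:5]#[N+:4][CH2-:7].C/[CH:2]=[CH:6]/C=O>>C[C@@H:2]1[CH2:7][N:4]=[CH:5][C@H:6]1C=O`, and how high is its barrier? As drawn, from left to right, this step is a 1,3-dipolar cycloaddition of a nitrile ylide to an alkene. C2 of the alkene carries a methyl group and C6 a formyl group, and each of the two also holds one hydrogen. In the ylide, C5 is a terminal carbon with one hydrogen, triply bonded to N4, which bears the positive formal charge; C7 is a methylene end bearing the negative formal charge. Two bonds form: C5-C6 joins the terminal carbon of the ylide to the formyl-bearing alkene carbon, and C7-C2 joins the methylene end to the methyl-bearing carbon. C6-C2 drops to a single bond. The carbon-nitrogen triple bond becomes a double bond, and both formal charges are gone. The product is a five-membered ring holding one nitrogen, with stereocentres at C2 and C6 as drawn. Each barrier stands above the separated molecules; every structure stays as optimised in the gas phase; a solvent model changes the energy alone; the level is B3LYP-D3(BJ)/def2-SVP throughout, and the kind of energy is electronic. This step's barrier stands at 3.0 kcal/mol in the gas phase and at 3.4 kcal/mol in a conductor-like polarizable continuum model of toluene, a shift of +0.4 kcal/mol with the change of medium. In the class as counted, 166 steps, the shifts centre on a median of +1.0 kcal/mol, with eight of ten inside +0.5 kcal/mol to +1.5 kcal/mol; this step is one of the counted; it lies below that span. When a further step of the class is taken up, the barrier in the conductor-like model of toluene is estimated as the one in the gas phase plus 1.0 kcal/mol; the margin that goes with the estimate is 0.5 kcal/mol, the farthest that the span runs from its median; the margin tells how well the one medium's barrier can stand in for the other's, nothing on the continuum model's accuracy. Taking this step as the case, 3.0 kcal/mol plus 1.0 kcal/mol is 4.0 kcal/mol; the barrier computed in the conductor-like model of toluene is 3.4 kcal/mol; the gap, 0.6 kcal/mol, lies outside the margin; with nothing added the gap would be 0.4 kcal/mol: on this step the rule does worse than leaving the barrier as it is.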